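`O=[C:7]=[C:8](F)F.C[C:5]#[C:1]C1OCCO1`

Two bonds have to be made, C8-C5 and C7-C1, in this reaction: `O=[C:7]=[C:8](F)F.C[C:5]#[C:1]C1OCCO1>>C[C:5]1=[C:1](C2OCCO2)[C:7](=O)[C:8]1(F)F`. Nothing is broken outright. C8-C7 drops to a single bond. C1-C5, drawn as a triple bond on the left, is drawn as a double bond on the right. C8 carries the two fluorines and C7 carries the oxygen. C5 carries the methyl group, and C1 carries the ring with two oxygens. C7 is joined to C1 and C8 to C5, so a ring closes. The product has a four-membered carbon ring.

The step drawn here, read from left to right, is a [2+2] cycloaddition of a ketene with an alkyne to a cyclobutenone.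

How high is the barrier to closing that ring? Is it one number, or does it depend on the kind of energy quoted, the method and the solvent?

Before a synthetic chemist plans around any figure, the convention needs stating. What follows is electronic energy at ωB97M-V/def2-TZVP on geometries from B3LYP-D3(BJ)/def2-SVP in the gas phase, with each barrier counted from the complex of the two partners, wherever nothing else is named. On that footing the calculation gives a barrier of 9.5 kcal/mol at ωB97M-V/def2-TZVP//B3LYP-D3(BJ)/def2-SVP in the gas phase, in electronic energy, above the complex of the two partners.

Now go through the kinds of energy. Zero-point energy is the vibrational energy that a molecule keeps even at absolute zero. With that term included, the step has a barrier of 9.3 kcal/mol at ωB97M-V/def2-TZVP//B3LYP-D3(BJ)/def2-SVP in the gas phase, in electronic energy with zero-point energy, above the complex of the two partners. On the geometry's own method, at B3LYP-D3(BJ)/def2-SVP in the gas phase, electronic energy with zero-point energy in place of electronic energy moves the barrier, counted from the complex of the two partners, by 0.2 kcal/mol: the two values count as about the same.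

Enthalpy is next, and the step shows a barrier of 8.4 kcal/mol at ωB97M-V/def2-TZVP//B3LYP-D3(BJ)/def2-SVP in the gas phase, in enthalpy, above the complex of the two partners. The same comparison on the geometry's own method runs like this: at B3LYP-D3(BJ)/def2-SVP in the gas phase, enthalpy in place of electronic energy lowers the barrier, counted from the complex of the two partners, by 1.1 kcal/mol.

Free energy follows, with a barrier of 11.6 kcal/mol at ωB97M-V/def2-TZVP//B3LYP-D3(BJ)/def2-SVP in the gas phase, in free energy (harmonic, 1 atm), above the complex of the two partners. Here too there is a comparison: at B3LYP-D3(BJ)/def2-SVP in the gas phase, free energy (harmonic, 1 atm) in place of electronic energy raises the barrier, counted from the complex of the two partners, by 2.1 kcal/mol. Treating the low modes separately gives a barrier of 10.6 kcal/mol at ωB97M-V/def2-TZVP//B3LYP-D3(BJ)/def2-SVP in the gas phase, in free energy (low modes after Grimme, 1 atm), above the complex of the two partners. For that treatment, at B3LYP-D3(BJ)/def2-SVP in the gas phase, free energy (low modes after Grimme, 1 atm) in place of electronic energy raises the barrier, counted from the complex of the two partners, by 1.1 kcal/mol.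

The standard state comes next. The harmonic treatment gives a barrier of 11.6 kcal/mol at ωB97M-V/def2-TZVP//B3LYP-D3(BJ)/def2-SVP in the gas phase, in free energy (harmonic, 1 M), above the complex of the two partners. The low-mode treatment gives a barrier of 10.6 kcal/mol at ωB97M-V/def2-TZVP//B3LYP-D3(BJ)/def2-SVP in the gas phase, in free energy (low modes after Grimme, 1 M), above the complex of the two partners.

Now keep the structures and swap the method. Level after level on the same structures (the saddle point and the minima on both sides, from B3LYP-D3(BJ)/def2-SVP), the barrier in electronic energy above the complex of the two partners in the gas phase reads 7.6 kcal/mol at B3LYP-D3(BJ)/def2-SVP, 8.9 kcal/mol at M06-2X/6-31G(d), 5.2 kcal/mol at PBE0-D3(BJ)/def2-SVP, 9.8 kcal/mol at ωB97X-D/def2-SVP and 9.5 kcal/mol at ωB97M-V/def2-TZVP. Start with the first alternative: in electronic energy in the gas phase, the change from B3LYP-D3(BJ)/def2-SVP to M06-2X/6-31G(d)//B3LYP-D3(BJ)/def2-SVP raises the barrier, counted from the complex of the two partners, by 1.3 kcal/mol. Next, in electronic energy in the gas phase, the change from B3LYP-D3(BJ)/def2-SVP to PBE0-D3(BJ)/def2-SVP//B3LYP-D3(BJ)/def2-SVP lowers the barrier, counted from the complex of the two partners, by 2.4 kcal/mol. For the third, in electronic energy in the gas phase, the change from B3LYP-D3(BJ)/def2-SVP to ωB97X-D/def2-SVP//B3LYP-D3(BJ)/def2-SVP raises the barrier, counted from the complex of the two partners, by 2.2 kcal/mol.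

Last, a question for anyone choosing a reaction medium: what does the solvent do to the barrier? Going from the gas phase to a conductor-like polarizable continuum model of toluene at B3LYP-D3(BJ)/def2-SVP, in electronic energy, lowers the barrier, counted from the complex of the two partners, by 1.5 kcal/mol, and going from the gas phase to the SMD (solvation model based on density) continuum model of toluene at B3LYP-D3(BJ)/def2-SVP, in electronic energy, lowers the barrier, counted from the complex of the two partners, by 1.5 kcal/mol. Going from the gas phase to a conductor-like polarizable continuum model of acetonitrile at B3LYP-D3(BJ)/def2-SVP, in electronic energy, lowers the barrier, counted from the complex of the two partners, by 2.9 kcal/mol, and going from the gas phase to the SMD (solvation model based on density) continuum model of acetonitrile at B3LYP-D3(BJ)/def2-SVP, in electronic energy, lowers the barrier, counted from the complex of the two partners, by 2.9 kcal/mol.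

Where does the step lead? The ring closure has a -67.5 kcal/mol reaction energy at B3LYP-D3(BJ)/def2-SVP in the gas phase, in electronic energy, between the minima at the two ends of the path. It also has a -70.3 kcal/mol reaction energy at ωB97M-V/def2-TZVP//B3LYP-D3(BJ)/def2-SVP in the gas phase, in electronic energy, between the minima at the two ends of the path.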